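`Fc1c(F)c(F)c([C:7]#[CH:8])c(F)c1F.C[S:5][OH:1]>>C[S@:5]([C:7](c1c(F)c(F)c(F)c(F)c1F)=[CH2:8])=[O:1]`

`C[C:7]#[CH:8].C[S:5][OH:1]>>C[C:7](=[CH2:8])[S@:5](C)=[O:1]`

Read from left to right, both reactions drawn here are of one class: each is a syn addition of a sulfenic acid to an alkyne over five centres, giving the vinyl sulfoxide.

The single change between the two structures is one group: the pentafluorophenyl member carries a pentafluorophenyl group where the methyl member carries a methyl group. Each member pairs a terminal alkyne with a sulfenic acid. In the pentafluorophenyl member the alkyne has a ring of six carbons, joined through one ring carbon to C7, with fluorine on each of the other five ring carbons; in the methyl member the alkyne is propyne. C7 is triply bonded to C8, and C8 bears a hydrogen of its own. The sulfenic acid is the same molecule in both members: S5 bears a methyl group and O1, and O1 bears H1.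

The bond changes are the same in both members. C8-H1 forms, C7-S5 forms, and O1-H1 breaks, all in the same step. C8-C7, triple in the alkyne, is drawn as a double bond in the product, and O1 stays on S5, drawn doubly bonded to it. The changed group stands directly on C7, an atom that gains a bond, and its own bond to C7 is drawn alike on both sides. Each product is a vinyl sulfoxide: C7 bears S5 and the changed group, and C8 is a methylene end, holding its own hydrogen and the former H1.

The zero of both barriers is the separated molecules; both media use one set of geometries, optimised in the gas phase; which barrier is the lower is said only for gaps over 1.0 kcal/mol; every barrier below is an electronic energy at B3LYP-D3(BJ)/def2-SVP.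

The pentafluorophenyl member's barrier stands at 5.7 kcal/mol and the methyl member's at 8.0 kcal/mol in the gas phase; the gap is 2.3 kcal/mol, and the lower barrier is the pentafluorophenyl member's.

In a conductor-like polarizable continuum model of toluene one finds a barrier of 7.4 kcal/mol for the pentafluorophenyl member and of 9.6 kcal/mol for the methyl member; the pentafluorophenyl member's is the lower by 2.2 kcal/mol.

The pentafluorophenyl member's barrier moves by +1.7 kcal/mol from the gas phase to the conductor-like model of toluene, the methyl member's by +1.6 kcal/mol; with its sign, as the methyl member's barrier less the pentafluorophenyl member's, the gap reads +2.3 kcal/mol and then +2.2 kcal/mol: a move of 0.1 kcal/mol.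

For the 274 pairs counted in this class, which 197 reactions make up, a barrier's move has a median size of 1.8 kcal/mol, a gap's move one of 0.2 kcal/mol, and eight of ten gaps move by no more than 0.4 kcal/mol; of the 119 pairs whose gap is called in the gas phase, the order in the conductor-like model of toluene is the same in 111, the reverse in none and too close to call in 8; this pair is among those counted.

When a further pair of the class is taken up, the estimate of the gap in the conductor-like model of toluene is the gap in the gas phase, to within 0.4 kcal/mol in eight cases of ten; a single barrier is another matter: its median move, 1.8 kcal/mol, is at least twice the gap's, 0.2 kcal/mol; what is counted is what the change of medium does to a pair's gap, not the error of the continuum model.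

The gap of this pair moves by 0.1 kcal/mol, which lies within the 0.4 kcal/mol that covers eight cases of ten; the order of the two holds, with the pentafluorophenyl member the lower in the gas phase as in the conductor-like model of toluene.

How often such an estimate holds was counted on some computed cases of the class; for further cases it may hold less often.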